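Two molecules, so I read them one at a time. One is `C[CH2:7][OH:6]`. C7 carries a methyl group, the hydrogen H7 and the oxygen O6, and O6 carries H6. The other is `C[C@@H](c1ccc(Br)cc1)[CH:9]=[O:1]`. C9 is a carbonyl carbon, double-bonded to O1, with one hydrogen of its own. C9 is bonded to a stereocentre bearing a methyl group and a benzene ring, with bromine para to that carbon. That stereocentre keeps its four groups on both sides of the drawing. Now the whole step: `C[CH2:7][OH:6].C[C@@H](c1ccc(Br)cc1)[CH:9]=[O:1]>>C[CH:7]=[O:6].C[C@@H](c1ccc(Br)cc1)[CH2:9][OH:1]`.

The step drawn here, read from left to right, is an uncatalysed transfer of two hydrogens from an alcohol to a carbonyl group.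

I list what changes. H7 leaves C7 and lands on C9. H6 leaves O6 and lands on O1. So two bonds form, H7-C9 and H6-O1, and two break, H7-C7 and O6-H6. C7-O6 rises to a double bond. C9-O1 drops to a single bond. The alcohol partner ends as `CC=O`, the carbonyl partner as `C[C@H](CO)c1ccc(Br)cc1`. One hydrogen crosses from carbon to carbon, the other from oxygen to oxygen.

I fix the terms before any number. The level is B3LYP-D3(BJ)/def2-SVP in the gas phase, the energies are given in electronic energy and a barrier is counted from the complex of the two partners, unless something else is named. Bond orders are Wiberg bond orders in the IAO basis.

I follow H7 and H6 from the reactant end. Where does the transition state lie? The transition state lies at 52% of the stretch of the path in which the bonds change. I stop there and read the four bonds around H7 and H6. 52% of the way along the stretch of the path in which the bonds change, the electronic energy at B3LYP-D3(BJ)/def2-SVP in the gas phase lies 27.7 kcal/mol above the complex of the two partners; H7-C9 measures 1.33 Å (bond order 0.48), H6-O1 measures 1.23 Å (0.40), H7-C7 measures 1.36 Å (0.45), O6-H6 measures 1.16 Å (0.47). The height of that saddle point comes out as a 27.7 kcal/mol barrier above the complex of the two partners, in electronic energy at B3LYP-D3(BJ)/def2-SVP in the gas phase. Beside it I set a 33.5 kcal/mol barrier above the complex of the two partners, in electronic energy at ωB97M-V/def2-TZVP//B3LYP-D3(BJ)/def2-SVP in the gas phase.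

Now the pairs. Do H7-C7 and O6-H6 go one after the other, or do they change as a pair? Along the path H7-C7 and O6-H6 change together. How does H7 stand between C7 and C9 at the transition state? At the transition state, H7-C7 and H7-C9 are about equally far along. And H6 between O6 and O1? H6-O1 and O6-H6 are about equally far along at the transition state. How far have the four bonds come at that point? At the transition state the four forming and breaking bonds stand, on average, at 49% of their change in bond order; under 40% counts as early and over 60% as late, so it is central; the per cent of the stretch measures something else, the place on the way.

I go on to C7 and O6, the atoms that give up H7 and H6. 94% of the way along the stretch of the path in which the bonds change, the electronic energy at B3LYP-D3(BJ)/def2-SVP in the gas phase lies 9.1 kcal/mol above the complex of the two partners; H7-C9 measures 1.11 Å (bond order 0.88), H6-O1 measures 0.98 Å (0.75), H7-C7 measures 1.84 Å (0.06), O6-H6 measures 1.58 Å (0.12). The path goes on beyond the point at 94% of that stretch: the energy there is still 13.5 kcal/mol above the minimum at the product end of the path. The step as a whole has a -4.4 kcal/mol reaction energy between the minima at the two ends of the path, in electronic energy at B3LYP-D3(BJ)/def2-SVP in the gas phase.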